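`C[C:5](=[O:7])[C:4](c1ccccn1)=[C:1]=[O:10].[CH2:6]=[O:8]`

Which bonds change between which labelled atoms in this step, and what barrier does the calculation give it? The reacting carbon C4 of `C[C:5](=[O:7])[C:4](c1ccccn1)=[C:1]=[O:10]` carries a pyridine ring, bonded through the ring carbon next to nitrogen, and the acetyl carbon C5, which bears a methyl group and a double bond to O7. C4 is also double-bonded to the ketene carbon C1, which holds O10. The other reactant, `[CH2:6]=[O:8]`, is formaldehyde: C6 bears two hydrogens and a double bond to O8. The reaction as drawn is `C[C:5](=[O:7])[C:4](c1ccccn1)=[C:1]=[O:10].[CH2:6]=[O:8]>>C[C:5]1=[C:4](c2ccccn2)[C:1](=[O:10])[O:8][CH2:6][O:7]1`. The step drawn here, read from left to right, is a [4+2] cycloaddition of an alpha-oxoketene with a carbonyl compound to a 1,3-dioxin-4-one.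

The new bond O7-C6 joins the acetyl oxygen to the formaldehyde carbon. The new bond C1-O8 joins the ketene carbon to the formaldehyde oxygen. C5-C4 rises to a double bond. O7-C5, C4-C1 and C6-O8 each drop to a single bond. The product `C[C:5]1=[C:4](c2ccccn2)[C:1](=[O:10])[O:8][CH2:6][O:7]1` has a six-membered ring of C5, C4, C1, O8, C6 and O7. In it, C6 is a methylene carbon between two oxygens, and C1 is the carbonyl carbon of a cyclic ester.

As its zero a barrier has the separated molecules; every structure stays as optimised in the gas phase; a solvent model changes the energy alone; all barriers rest on electronic energies from B3LYP-D3(BJ)/def2-SVP. For this step the calculation gives a barrier of 4.7 kcal/mol in the gas phase and of 5.8 kcal/mol in a conductor-like polarizable continuum model of toluene, a shift of +1.1 kcal/mol with the change of medium. In the class as counted, 86 steps, the median shift of the barrier is +1.4 kcal/mol; eight of ten lie between +0.6 kcal/mol and +1.8 kcal/mol; this step belongs to those counted and lies within that span. For a further step that belongs to this class, add 1.4 kcal/mol to its barrier in the gas phase to estimate the one in the conductor-like model of toluene; the margin on that is 0.8 kcal/mol, the span's greatest distance from the median; such a margin leaves the continuum model's own error aside; more than half of the median shift is margin here (0.8 kcal/mol of 1.4 kcal/mol): the direction carries to a further step, the size much less so. With this step's own numbers the rule reads 4.7 kcal/mol plus 1.4 kcal/mol, or 6.1 kcal/mol, and the calculation in the conductor-like model of toluene has 5.8 kcal/mol; the two lie 0.3 kcal/mol apart, inside the margin; had nothing been added, 1.1 kcal/mol would lie between the two.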